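`N#Cc1cc(C(=O)N2CC=CC2)c[c:2]([I:1])c1O.[Cu:4]<-1(<-[n]2c(-c3[n]1cccc3)cccc2)[N:3]1C(=O)CCC1`

You asked what this copper complex does with the aryl iodide, and the answer begins with the groups next to copper Cu4, which the step lays out here: `N#Cc1cc(C(=O)N2CC=CC2)c[c:2]([I:1])c1O.[Cu:4]<-1(<-[n]2c(-c3[n]1cccc3)cccc2)[N:3]1C(=O)CCC1>>[Cu:4]<-1([c:2]2cc(C(N3CC=CC3)=O)cc(c2O)C#N)([I:1])(<-[n]2c(-c3[n]1cccc3)cccc2)[N:3]1C(CCC1)=O`. The ligands on Cu4 at the start include bipyridine and a deprotonated pyrrolidinone. The bipyridine holds Cu4 through both of its ring nitrogens, and N3 is the nitrogen of the pyrrolidinone ring, bonded to that ring's carbonyl carbon. A neural network potential named OrbMol v2 gave energies and coordinates. Now look at the partner, an aromatic ring with iodine I1 on carbon C2. The ring carbon beside C2 carries a hydroxyl group, the next one along carries a nitrile, and the ring also bears a dihydropyrrole amide. The change drawn is an oxidative addition of an aryl halide to a neutral copper complex. As drawn, Cu4-C2 and Cu4-I1 form, and C2-I1 breaks. The bipyridine and N3 stay on Cu4 from one end of the drawing to the other.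

The drawing leaves some matters open, and each has an answer. How do the partners lie at the start? At the start the two drawn molecules lie together as a single complex. Has the aryl iodide reached the copper yet? The aryl halide is not yet bound to Cu4 at the start, and its approach is part of the climb. Which spin state applies? All three points were computed with paired spins, as a singlet.

Next, follow the atoms through the three points. Start with the bond that breaks. C2-I1 moves from 2.08 Å in the starting form to 2.44 Å at the top of the barrier and to 3.02 Å in the final form. Then turn to the bonds on the copper. Cu4-C2 is 2.06 Å at the top of the barrier and 1.90 Å in the final form. Cu4-I1 passes from 2.52 Å at the top of the barrier to 2.49 Å in the final form. At the top of the barrier Cu4-N3 is 1.99 Å, in the final form 1.90 Å. The angles at Cu4 complete the picture. At the top of the barrier the angle C2-Cu4-I1 is 63°, in the final form 86°. The angle N3-Cu4-C2 is 93° at the top of the barrier and 85° in the final form.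

And what about the energies? OrbMol v2 aims to copy ωB97M-V/def2-TZVPD, and a small network trained at this level on like steps corrected its electronic energies. The electronic energies hold no zero-point energy. Counting starts at the starting form, with gas-phase electronic energy. The path from this complex passes through a saddle point 28.6 kcal/mol above the start. The start is one located arrangement of the partners, in one conformer, which need not be the lowest. The step ends 23.6 kcal/mol above its start. This is a single step of the cycle, from a complex treated as already formed. One nitrogen of the chelating ligand is held only loosely by copper once this step has ended.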